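`[CH2:1]=[CH:9][CH2:2][O:6][CH:7]=[CH2:3]>>[CH2:1]([CH:9]=[CH2:2])[CH2:3][CH:7]=[O:6]`

`C[Si](C)(C)O[C:7]([O:6][CH2:2][CH:9]=[CH2:1])=[CH2:3]>>C[Si](C)(C)O[C:7](=[O:6])[CH2:3][CH2:1][CH:9]=[CH2:2]`

Each of the two reactions drawn here, read from left to right, is a Claisen-type [3,3]-sigmatropic rearrangement of an allyl vinyl or allyl aryl ether, sulfide or amine.

The single change between the two structures lies on C7: the hydrogen member carries a hydrogen atom there, and the trimethylsiloxy member carries a trimethylsiloxy group, an oxygen atom bound to C7 and to a silicon atom with three methyl groups. Each reactant is an ether in which O6 links an allyl unit, made of C2, C9 and C1, to a vinyl unit, made of C7 and C3; in the trimethylsiloxy member, C7 bears two oxygen atoms. Both reactions take place in the same chain of six atoms: C1, C9, C2, O6, C7 and C3. The C3-C1 bond forms and the O6-C2 bond breaks. C7-O6 rises to a double bond, C2-C9 rises to a double bond, C3-C7 drops to a single bond and C9-C1 drops to a single bond. C7 is an end of neither the forming bond nor the breaking one; it stands next to C3, an end of the new bond, and next to O6, an end of the broken one. The hydrogen member gives an aldehyde with C7 as its carbonyl carbon. The trimethylsiloxy member gives a trimethylsilyl ester, with the trimethylsiloxy group on the carbonyl carbon C7. Both products end in a terminal alkene between C9 and C2.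

A gap is called only where it is larger than 1.0 kcal/mol; the zero of both barriers is the reactant at its lowest located minimum; the geometries come from B3LYP-D3(BJ)/def2-SVP for both levels; the numbers compared are electronic energies in the gas phase. At B3LYP-D3(BJ)/def2-SVP the barrier is 28.8 kcal/mol for the hydrogen member and 21.1 kcal/mol for the trimethylsiloxy member; the trimethylsiloxy member's is the lower by 7.7 kcal/mol. The hydrogen member's barrier stands at 33.4 kcal/mol and the trimethylsiloxy member's at 25.2 kcal/mol at ωB97M-V/def2-TZVP; the trimethylsiloxy member's is the lower by 8.2 kcal/mol. Set against B3LYP-D3(BJ)/def2-SVP, ωB97M-V/def2-TZVP moves the hydrogen member's barrier by +4.6 kcal/mol and the trimethylsiloxy member's by +4.1 kcal/mol; the gap, the trimethylsiloxy member's barrier less the hydrogen member's, goes from -7.7 kcal/mol to -8.2 kcal/mol: a move of 0.5 kcal/mol. Taking the counted pairs of the class together, 1,459 pairs of 1,490 reactions, a gap moves by 0.5 kcal/mol in the median where a barrier moves by 6.2 kcal/mol (sizes alone), and by 1.1 kcal/mol or less in eight pairs of ten; the order that is called at B3LYP-D3(BJ)/def2-SVP, in 841 pairs, stands at ωB97M-V/def2-TZVP in 701, is turned round in 2 and is too close to call in 138; this pair is one of those counted. Turning to a further pair of the class, the gap at B3LYP-D3(BJ)/def2-SVP stands for the gap at ωB97M-V/def2-TZVP, give or take 1.1 kcal/mol in eight cases of ten; a single barrier is another matter: its median move, 6.2 kcal/mol, is at least twice the gap's, 0.5 kcal/mol; none of these numbers says how accurate either level is. Here the gap moves by 0.5 kcal/mol and so lies within the 1.1 kcal/mol that eight of ten keep; the order of the two holds, with the trimethylsiloxy member the lower at B3LYP-D3(BJ)/def2-SVP as at ωB97M-V/def2-TZVP.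

How often such an estimate holds was counted on some computed cases of the class; for further cases it may hold less often.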